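`CC[CH:9]=[N+:3]=[N-:1].FC(F)(F)[C:8]#[CH:5]>>CC[C@H:9]1[N:3]=[N:1][CH:5]=[C:8]1C(F)(F)F`

`c1ccc([CH:9]=[N+:3]=[N-:1])cc1.FC(F)(F)[C:8]#[CH:5]>>FC(F)(F)[C:8]1=[CH:5][N:1]=[N:3][C@@H:9]1c1ccccc1`

Taken from left to right as drawn, each of the two reactions is a 1,3-dipolar cycloaddition of a diazo compound to an alkyne.

One swap separates the two drawings: the group on C9 is ethyl in the ethyl member and phenyl in the phenyl member. On the left of each reaction stand two molecules. One is the diazo compound, a chain of C9, N3 and N1 with double bonds from C9 to N3 and from N3 to N1, a formal plus on N3 and a formal minus on N1; C9 also carries one hydrogen and the varied group. The other is the alkyne, the same in both members: C8 triple-bonded to C5, with the trifluoromethyl group on C8 and a hydrogen on C5. On the right of each reaction stands one molecule, a five-membered ring of C9, N3, N1, C5 and C8 in that order, with the formal charges gone.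

Two new bonds close that ring in both members: C9-C8 forms and N1-C5 forms. C9-N3 drops to a single bond, and C8-C5 drops to a double bond.

The changed group stands directly on C9 on both sides of each reaction, on an atom whose bonds change. C9 is the end of the diazo chain on the left and a ring atom on the right. The ethyl member's group joins C9 through its methylene carbon, the phenyl member's through one carbon of its six-membered ring; the remaining atoms of each group lie further off.

Both reaction energies are defined alike: the difference between the separate, relaxed molecules of the two sides, with the left-hand side subtracted; structures are not part of the comparison: reactants and products are those optimised at B3LYP-D3(BJ)/def2-SVP for both levels; neither the kind of energy nor the medium changes: each number is an electronic reaction energy in the gas phase; lower means more negative or less positive, and a lower member is named only where the two differ by more than 1.0 kcal/mol.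

Taken at M06-2X/def2-TZVP, the reaction energy is -60.6 kcal/mol in the ethyl member's case and -52.1 kcal/mol in the phenyl member's: the ethyl member is lower in reaction energy by 8.5 kcal/mol.

The ethyl member has a reaction energy of -64.9 kcal/mol at ωB97M-V/def2-TZVP, the phenyl member one of -57.7 kcal/mol; the ethyl member's reaction energy is the lower of the two, by 7.2 kcal/mol.

On paper, the phenyl member's reaction forwards and the ethyl member's backwards add up to an exchange, whose energy is the phenyl member's reaction energy less the ethyl member's.

The ethyl member's reaction energy shifts by -4.3 kcal/mol between M06-2X/def2-TZVP and ωB97M-V/def2-TZVP; the phenyl member's shifts by -5.6 kcal/mol; the difference was +8.5 kcal/mol and becomes +7.2 kcal/mol: a change of 1.3 kcal/mol.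

From 491 reactions of this class 566 pairs were formed and counted: 0.4 kcal/mol is the median size of a difference's change, 5.2 kcal/mol that of a reaction energy's shift; in eight pairs out of ten the change is 0.7 kcal/mol or less; ranking is possible at M06-2X/def2-TZVP for 446 pairs: at ωB97M-V/def2-TZVP the ranking comes out the same in 436, opposite in none, too close to call in 10; this pair was itself counted for the class.

On a further pair from this class, the difference at M06-2X/def2-TZVP serves as the estimate at ωB97M-V/def2-TZVP, to within 0.7 kcal/mol eight times out of ten; of the 446 ranked pairs the ranking survives in 436; one reaction energy alone shifts by 5.2 kcal/mol in the median, at least double the 0.4 kcal/mol of a difference; the counts compare one setting with the other and give no verdict on either level.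

This pair's own difference changes by 1.3 kcal/mol between the two settings, outside the rule's 0.7 kcal/mol; the ranking is the same both times: the ethyl member lies lower at M06-2X/def2-TZVP and at ωB97M-V/def2-TZVP.

How often such an estimate holds was counted on some computed cases of the class; for further cases it may hold less often.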